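The drawing, `C[c:5]1[n:1][n:8](-c2cccc(-c3ccncc3)c2)[c:4](=O)[o:6]1>>C[C:5]#[N+:1][N-:8]c1cccc(-c2ccncc2)c1.O=[C:4]=[O:6]`, puts a methyl group on C5 and a benzene ring on N8. That benzene ring bears a pyridine ring at the position meta to N8, joined through the pyridine carbon opposite its nitrogen. N1 and O6 carry no group at all, and the one substituent on C4 is an oxygen outside the ring, joined to it by a double bond, which makes C4 a carbonyl carbon. The reactant is a single neutral molecule built around a ring of five atoms. Going round that ring, C5 is joined to N1, N1 to N8, N8 to C4, C4 to O6, and O6 back to C5, and C5 is drawn with a double bond to N1. One molecule goes in and two come out. In this step C5-O6 breaks and N8-C4 breaks, and the ring comes apart at these two places. One product is carbon dioxide: C4-O6 rises to a double bond, and C4 now bears two doubly bonded oxygens. The other product is an open chain, where C5 and N1 are joined by a triple bond, N1 bears a formal positive charge and N8 bears a formal negative charge.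

33 reactions that we have computed ourselves make up a card (the numbers of one class's reactions, counted together) of this reaction's class: each is, as drawn, a loss of carbon dioxide from a 1,3,4-oxadiazol-2(3H)-one to a nitrile imine; all of them start from a 1,3,4-oxadiazol-2(3H)-one with a methyl, phenyl or pentafluorophenyl group at position 5 and a carbon-bound group on the nitrogen at position 3. Measured from the minimum at the reactant end of the path, every barrier here is an electronic energy at ωB97M-V/def2-TZVP//B3LYP-D3(BJ)/def2-SVP in the gas phase. With 59.2 kcal/mol as their median, eight of ten of the card's barriers fall between 57.3 kcal/mol and 60.1 kcal/mol. The card checks itself: one member is left out and estimated by the median of the rest, and so each in turn; the mean miss is 0.9 kcal/mol, and 88% of the members are met within two kcal/mol. Made without this reaction, the estimate is 59.1 kcal/mol. Calculated, this reaction's barrier is 59.2 kcal/mol. Held against the range that eight in ten of the card's barriers fill, this barrier lies inside it. By 0.1 kcal/mol the estimate is too low: a miss smaller than the card's mean error, 0.9 kcal/mol. At the saddle point, for C5-O6 eight of ten of the card's reactions have 2.27 Å to 2.46 Å, the card estimates 2.30 Å, and the calculation gives 2.30 Å; for N8-C4 eight of ten of the card's reactions have 1.66 Å to 1.78 Å, the card estimates 1.76 Å, and the calculation gives 1.77 Å.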